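`C[C:1]1(C)[CH:2]=[C:5](c2cc(F)cc(F)c2)[CH:9]=[CH:7][S:4]1>>C[C:1](C)=[CH:2]/[C:5](c1cc(F)cc(F)c1)=[CH:9]\[CH:7]=[S:4]`

`CCC[C:5]1=[CH:2][C:1](C)(C)[S:4][CH:7]=[CH:9]1>>CCC/[C:5]([CH:2]=[C:1](C)C)=[CH:9]/[CH:7]=[S:4]`

Taken from left to right as drawn, each of the two reactions is a six-electron ring opening of a 2H-thiopyran, in which the bond from sulfur to the saturated ring carbon breaks, to an open-chain thiocarbonyl compound with a cis middle double bond.

Same skeleton, same bond changes: that is the plain reading of both drawings. On the left-hand side of each reaction stands a six-membered ring of one sulfur and five carbons. Going round it, S4 is bonded to C1, which carries two methyl groups; C1 is joined to C2, C2 is double-bonded to C5, C5 is joined to C9, C9 is double-bonded to C7, and C7 is bonded back to S4. On the right-hand side of each reaction the ring is gone and an open chain stands in its place, with S4 at one end and C1 with its two methyl groups at the other.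

S4-C1 breaks. S4-C7 rises to a double bond, and so do C1-C2 and C5-C9. C2-C5 drops to a single bond, and so does C9-C7. Every bond on the right-hand side joins two atoms that were already joined on the left-hand side.

The one group that changes stands on C5: the 3,5-difluorophenyl member has a 3,5-difluorophenyl ring there, and the propyl member has a propyl chain. On both sides of the reaction the group stands directly on C5, an atom whose bonds change: C5 is an end of C2-C5 and of C5-C9. It stands away from the two ends of the broken bond: C2 lies between C5 and C1, while C9 and C7 lie between C5 and S4.

Two reaction energies within 1.0 kcal/mol of each other are too close to call; otherwise the more negative one is named as the lower; the reaction energies compared are electronic ones, for the gas phase; the four numbers rest on the structures optimised at B3LYP-D3(BJ)/def2-SVP; both reaction energies are defined alike: the difference between the reactant and the product, each at its lowest located minimum, with the left-hand side subtracted.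

For the reaction energy at B3LYP/def2-SVP the calculation returns 10.9 kcal/mol for the 3,5-difluorophenyl member and 11.6 kcal/mol for the propyl member; with a difference of 0.7 kcal/mol no lower member is named.

At B3LYP-D3(BJ)/def2-SVP, 13.2 kcal/mol is computed as the reaction energy of the 3,5-difluorophenyl member, 14.4 kcal/mol as that of the propyl member: a difference of 1.2 kcal/mol, and the 3,5-difluorophenyl member lies lower.

On paper, the propyl member's reaction forwards and the 3,5-difluorophenyl member's backwards add up to an exchange, whose energy is the propyl member's reaction energy less the 3,5-difluorophenyl member's.

Between B3LYP/def2-SVP and B3LYP-D3(BJ)/def2-SVP the shifts in reaction energy are +2.3 kcal/mol for the 3,5-difluorophenyl member, +2.8 kcal/mol for the propyl member; the difference was +0.7 kcal/mol and becomes +1.2 kcal/mol: a change of 0.5 kcal/mol.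

For 263 counted pairs from 242 reactions of the class, signs aside, the median is 3.0 kcal/mol for a reaction energy's shift and 0.3 kcal/mol for a difference's change, and 1.5 kcal/mol bounds the change in eight pairs out of ten; 220 pairs can be ranked at B3LYP/def2-SVP, and at B3LYP-D3(BJ)/def2-SVP the ranking is unchanged in 215, reversed in none and lost, as too close, in 5; the pairs counted for the class include this pair.

If a further pair from the class is to be judged, take the difference at B3LYP-D3(BJ)/def2-SVP to be its value at B3LYP/def2-SVP: within 1.5 kcal/mol of that value eight times out of ten; of the 220 ranked pairs the ranking survives in 215; one reaction energy alone shifts by 3.0 kcal/mol in the median, at least double the 0.3 kcal/mol of a difference; the 1.5 kcal/mol reflects how the differences scatter, not how accurate either level is.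

For this pair the rule is off by 0.5 kcal/mol, a miss within the 1.5 kcal/mol that covers eight pairs in ten; no ranking can be given at B3LYP/def2-SVP; at B3LYP-D3(BJ)/def2-SVP the 3,5-difluorophenyl member is the lower.

How often such an estimate holds was counted on some computed cases of the class; for further cases it may hold less often.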